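Notes to self, reading the left side of `CC(C)(C)C[CH:3]=[O+:9][BH3-:1]>>CC(C)(C)C[CH2:3][O:9][BH2:1]` group by group. C3 is the carbonyl carbon of an aldehyde: it carries one hydrogen of its own and a methylene group, and that methylene bears a tert-butyl group. O9 is joined to C3 by a double bond and to B1 by a single bond, and it is drawn with a formal plus charge. B1 is drawn with a formal minus charge and has four bonds: one to O9 and three to hydrogens, one of which is named H1. The two formal charges cancel, so the species is neutral overall. The methylene and the tert-butyl group carry no labels, and they are drawn the same on both sides.

As drawn, from left to right, this step is a hydride shift from boron to carbon in the Lewis adduct of a borane and a carbonyl compound.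

Now the bonds. H1 starts on B1 and ends on C3, two atoms with no bond between them that share O9 as a neighbour. So B1-H1 breaks and H1-C3 forms. C3-O9 drops to a single bond. B1-O9 is drawn as a single bond on both sides, so the drawing shows no change there. One molecule goes in and one comes out, and no atom joins or leaves.

The right side is an alkoxyborane with no formal charges. New in it is the H1-C3 bond: C3 now bears two hydrogens, the methylene group and O9. O9 has two single bonds, one to C3 and one to B1, and B1 bears two hydrogens and O9.

Counted from the reactant at its lowest located minimum; in this class one molecule passes through the saddle point; all at B3LYP-D3(BJ)/def2-SVP in the gas phase, the geometries and harmonic frequencies too.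

Vibrations keep half a quantum each even at absolute zero: the zero-point energy; its change on the way to the saddle point goes into the barrier.

This reaction's barrier: 16.3 kcal/mol in electronic energy, 15.2 kcal/mol with zero-point energy; the correction is -1.1 kcal/mol.

Four in five of 177 counted reactions of the class show a correction from -1.2 kcal/mol to -0.7 kcal/mol, median -0.9 kcal/mol.

What to try on a further reaction of the class: take off 0.9 kcal/mol, allow a margin of 0.3 kcal/mol; at least four cases in five stayed inside that.

16.3 kcal/mol less 0.9 kcal/mol leaves 15.4 kcal/mol; computed: 15.2 kcal/mol; the gap, 0.2 kcal/mol, lies inside the margin.

How often such an estimate holds was counted on some computed cases of the class; for further cases it may hold less often.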